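Which groups sit at the reacting atoms of `COC(=O)CS(=O)(=O)[N:5]=[S@@:3](C)[CH2:9][CH3:2]>>[CH2:2]=[CH2:9].COC(=O)CS(=O)(=O)[NH:5][S:3]C`? In the reactant, `[CH3:2][CH2:9][S@:3](C)=[N:5]S(=O)(=O)CC(=O)OC`, S3 has three partners: a methyl group, the ethyl group bound through C9, and N5, to which it is drawn with a double bond. S3 is also a stereocentre as drawn. N5 bears a sulfonyl group, and the sulfur of that group carries a methylene joined to a methyl ester. C9 is a methylene carbon, and C2 is the terminal methyl carbon, with H2 among its three hydrogens.

As drawn, from left to right, this step is a syn elimination of a sulfilimine over five centres, the nitrogen taking the beta hydrogen, giving an alkene and a sulfenamide.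

Which bonds change, and between which atoms? H2 passes from C2 to N5: H2-C2 breaks and H2-N5 forms. C9-S3 breaks as well, and C2-C9 rises to a double bond.

What do the two products look like? C2 and C9 make up ethene, `[CH2:2]=[CH2:9]`, with a methylene end at each carbon. In `COC(=O)CS(=O)(=O)[NH:5][S:3]C`, N5 bears the former H2, the sulfonyl group and S3, and the nitrogen-sulfur link is drawn single. S3 now has two partners, N5 and its methyl group.

A solvent model enters by single points alone, on the geometries optimised in the gas phase; a barrier is counted from the reactant at its lowest located minimum; every barrier here is an electronic energy at B3LYP-D3(BJ)/def2-SVP.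

For this step the calculation gives a barrier of 25.3 kcal/mol in the gas phase and of 26.9 kcal/mol in a conductor-like polarizable continuum model of toluene, a shift of +1.6 kcal/mol with the change of medium.

Across the 75 steps counted in this class, the barrier shifts by a median of +1.7 kcal/mol, in eight of ten steps by +0.7 kcal/mol to +2.5 kcal/mol; this step, itself counted, lies within that span.

Should a further step of the class come up, the barrier in the conductor-like model of toluene is estimated as the one in the gas phase plus 1.7 kcal/mol; the margin on that is 1.0 kcal/mol (so far does the span reach from its median); such a margin leaves the continuum model's own error aside; at 1.0 kcal/mol the margin is over half of the median's 1.7 kcal/mol: the rule says which way the barrier shifts rather than how far.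

Worked through for this step, 25.3 kcal/mol plus 1.7 kcal/mol equals 27.0 kcal/mol; in the conductor-like model of toluene the calculation finds 26.9 kcal/mol; the gap, 0.1 kcal/mol, lies inside the margin; had nothing been added, 1.6 kcal/mol would lie between the two. On the same geometries the more reliable ωB97M-V/def2-TZVP gives this step a gas-phase barrier of 36.5 kcal/mol.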